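In `C1CC1[C:9]([CH:8]=[CH2:5])=[CH2:1].C[N:2]=[O:4]>>C[N:2]1[CH2:1][C:9](C2CC2)=[CH:8][CH2:5][O:4]1`, a cyclopropyl group sits on C9, an inner carbon of the diene, beside the terminal methylene carbon C1, and a methyl group sits on the nitrogen N2 of nitrosomethane. As drawn, from left to right, this step is a hetero-Diels-Alder reaction of a diene with a heterodienophile. The diene on the left has double bonds between C1 and C9 and between C8 and C5, linked through the single bond C9-C8; C8 bears one hydrogen, and C5 is the second terminal methylene carbon. In nitrosomethane, N2 is double-bonded to the oxygen O4. The product on the right is a single molecule with a six-membered ring, running from N2 through C1, C9, C8, C5 and O4 back to N2. Two bonds form: C1-N2 joins the methylene end beside the cyclopropyl-bearing carbon to nitrogen, and C5-O4 joins the other methylene end to oxygen. No atom leaves its partner. C1-C9 drops to a single bond, as do C8-C5 and N2-O4, while C9-C8 rises to a double bond. In the ring, C1 stands between N2 and C9, C5 stands between C8 and O4, and the nitrogen, with its methyl group, is bonded directly to the oxygen. Electronic energies in the gas phase are used throughout; the geometries come from B3LYP-D3(BJ)/def2-SVP and stay the same at both levels; reaction energies are differences between the separate, relaxed molecules of the two sides. From B3LYP/def2-SVP to B3LYP-D3(BJ)/def2-SVP this step's reaction energy goes from -33.2 kcal/mol to -37.5 kcal/mol, a shift of -4.3 kcal/mol. Among the 648 steps counted for this class, the shift has a median of -6.7 kcal/mol, eight of ten from -8.3 kcal/mol to -5.1 kcal/mol; this step is among those counted and lies over that span. With a further step of this class in hand, take 6.7 kcal/mol off the value at B3LYP/def2-SVP, and the result estimates its reaction energy at B3LYP-D3(BJ)/def2-SVP, allowing 1.6 kcal/mol, as far as that span reaches from the median; that margin is on the change of level alone. This step by the rule: -33.2 kcal/mol less 6.7 kcal/mol comes to -39.9 kcal/mol; the calculation at B3LYP-D3(BJ)/def2-SVP has -37.5 kcal/mol, a gap of 2.4 kcal/mol, outside the margin.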